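`[Au+:4]<-1(<-[P:1](C)(C)C)<-[C:5](#[C:3]1c1ccc(cc1[NH2:2])/C=C\c1cc2c(cc1)C(C)(C)CCC2(C)C)C`

Next to Au4 I find a phosphorus group, attached through P1, and the alkyne C3-C5. I write the step out.

`[Au+:4]<-1(<-[P:1](C)(C)C)<-[C:5](#[C:3]1c1ccc(cc1[NH2:2])/C=C\c1cc2c(cc1)C(C)(C)CCC2(C)C)C>>[Au:4]([C:3]1c2c([NH2+:2][C:5]=1C)cc(cc2)/C=C\c1ccc2c(c1)C(C)(C)CCC2(C)C)<-[P:1](C)(C)C`

In the starting complex Au4 bears trimethylphosphine. An arrow shows a ligand atom that lends electrons to the metal, and neighbouring carbons with arrows are held side-on as one unit. Both geometries and energies rest on a neural network potential, OrbMol v2.

Now I walk along the organic part. C3 carries a benzene ring, and C5 carries a methyl group. N2 is an amine on that benzene ring, on the carbon beside the one bonded to C3. An alkene joins the same ring to a fused bicyclic hydrocarbon with methyl groups on it. I set that part aside. I keep my eye on C3, C5 and N2. In the drawing C5-N2 forms, and Au4-C5 breaks. The step is the closure of a five-membered ring by a neighbouring heteroatom on a gold-bound alkyne. The complex carries a single positive charge overall, and the counterion was left out.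

The drawing leaves me with questions. How far apart are C5 and N2 at the top of the barrier? How far has Au4 left C5 by then? Where does Au4 end up on C3? How much of the triple bond survives? Does P1 stay on Au4, and does the line through P1, Au4 and C3 hold?

I take them in order. C5-N2 goes from 2.33 Å at the top of the barrier to 1.52 Å in the final form. At the top of the barrier Au4-C5 comes to 2.72 Å; it is 2.27 Å in the starting form and 3.06 Å in the final form. Au4-C3 runs from 2.32 Å through 2.11 Å at the top of the barrier to 2.07 Å. In the starting form the angle Au4-C3-C5 is 73°, at the top of the barrier 105°, in the final form 127°. In the starting form C3-C5 is 1.23 Å, at the top of the barrier 1.26 Å, in the final form 1.33 Å. In the starting form Au4-P1 is 2.30 Å, at the top of the barrier 2.30 Å, in the final form 2.31 Å. The angle P1-Au4-C3 goes from 176° at the top of the barrier to 179° in the final form.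

What does the step cost me in energy? OrbMol v2 imitates ωB97M-V/def2-TZVPD; a small network trained at that level on like steps corrected its electronic energies. Zero-point energy is left out of the electronic energies. The measure is gas-phase electronic energy, from the starting form, where nothing else is named. I find a saddle point 15.2 kcal/mol above the start in electronic energy. One starting conformer stands behind the barrier. I also note 15.2 kcal/mol as the free energy of activation at 298 K and one atmosphere (Grimme's treatment of low modes). The correction enters the electronic energy only, and the thermal terms are the potential's own. Then I look at the end of the step. The second minimum sits 6.5 kcal/mol below the first in electronic energy. In free energy at 298 K the end lies at -3.1 kcal/mol against the start.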